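Which bonds have to be made and broken in `C/C(C(=O)N(C)C)=[C:5]1\[CH2:3][C:6](=O)[O:2]1>>CC(C(=O)N(C)C)=[C:5]=[O:2].O=[C:6]=[CH2:3]`, and what stands on each side of the step?

The step drawn here, read from left to right, is a [2+2] cycloreversion of a 4-alkylidene beta-lactone to two ketenes.

C3-C5 and C6-O2 are the two bonds that break, and both lie in the ring of the reactant. No bond forms between atoms that are unbonded on the left. On the product side, C3-C6 rises to a double bond and O2-C5 rises to a double bond.

The reactant `C/C(C(=O)N(C)C)=[C:5]1\[CH2:3][C:6](=O)[O:2]1` is one neutral molecule, built on a four-membered ring of three carbon atoms and one oxygen atom. In that ring, C3 is a methylene carbon and C6 carries a carbonyl oxygen outside the ring. C5 carries an exocyclic double bond to a carbon that bears a methyl group and the dimethylamide group.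

The product side holds two neutral molecules. One is the substituted ketene `CC(=[C:5]=[O:2])C(=O)N(C)C`, in which C5 is the central carbon and O2 is the oxygen end; the methyl and dimethylamide groups stand on its other end. The second is the unsubstituted ketene `[CH2:3]=[C:6]=O`, in which C3 is the methylene end and C6 is the central carbon.

The geometries, the harmonic frequencies and the energies all come from one level, B3LYP-D3(BJ)/def2-SVP in the gas phase; for both reaction energies the reactant side's energy is taken off the product side's: a difference between the separate, relaxed molecules of the two sides; throughout this class one molecule becomes two; free energies are for ideal gases at 298.15 K, each species at 1 atm.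

In electronic energy the reaction energy is 26.9 kcal/mol, in free energy 9.5 kcal/mol: this step's correction comes to -17.4 kcal/mol.

By itself the entropy term is -14.0 kcal/mol: each of the two products has translation and rotation of its own, where the one reactant had a single share; beside the entropy term stands -3.4 kcal/mol of zero-point energy and thermal enthalpy.

Across all classes, over 8,144 computed steps in which one molecule becomes two (none larger than 24 non-hydrogen atoms), the corrections have their median at -15.1 kcal/mol; -17.1 kcal/mol to -13.3 kcal/mol holds four in five; so a step of no known class is estimated by its electronic reaction energy less 15.1 kcal/mol, with 2.0 kcal/mol as the margin. The margin is too narrow for some kinds of splitting, though, which take off about 18 kcal/mol.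

Narrowed to this class (54 counted steps) the median correction is -17.2 kcal/mol and four in five fall between -17.7 kcal/mol and -16.9 kcal/mol; this step lies inside that range.

With the class known, take 17.2 kcal/mol off a further step's electronic reaction energy to get the one in free energy, with a margin of 0.5 kcal/mol, as far as that range reaches from the median; such a margin covers the correction alone and says nothing of how accurate either reaction energy is.

Worked on this step, the rule by the count of molecules gives 11.8 kcal/mol; computed: 9.5 kcal/mol; 2.3 kcal/mol apart, outside the count's margin of 2.0 kcal/mol.

The class's rule yields 26.9 kcal/mol less 17.2 kcal/mol, that is 9.7 kcal/mol, and leaves 0.2 kcal/mol to the computed 9.5 kcal/mol: inside the class's margin of 0.5 kcal/mol; on this step the class's rule is the closer of the two.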